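What do people mean by "the barrier" of this step, when I keep meeting several numbers for it?

Start with the bonds, as drawn here: `C[C@:2]1(c2cccnc2)[CH:7]=[CH:9][C:4]1=O>>C/[C:2](c1cccnc1)=[CH:7]\[CH:9]=[C:4]=O`. The reactant holds a four-membered ring. C4-C2 is one of its sides and breaks. C4-C9 rises to a double bond, C7-C2 rises to a double bond, and C9-C7 drops to a single bond. The methyl group and the pyridine ring stay on C2. The step drawn here, read from left to right, is an electrocyclic ring opening of a cyclobutenone to a vinylketene.

How high is the saddle point above the reactant? What happens to that height when the kind of energy changes? What happens when the same structures go to other levels of theory, and what happens when the surroundings change?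

Every answer needs a stated convention. The setting, unless another is named: electronic energy, ωB97M-V/def2-TZVP//B3LYP-D3(BJ)/def2-SVP, the gas phase, with a barrier measured from the minimum at the reactant end of the path. In that convention the step has a barrier of 27.8 kcal/mol at ωB97M-V/def2-TZVP//B3LYP-D3(BJ)/def2-SVP in the gas phase, in electronic energy, above the minimum at the reactant end of the path.

Now walk through the kinds of energy, one at a time. Zero-point energy is the vibrational energy that a molecule keeps even at absolute zero. Including it, the calculation arrives at a barrier of 26.5 kcal/mol at ωB97M-V/def2-TZVP//B3LYP-D3(BJ)/def2-SVP in the gas phase, in electronic energy with zero-point energy, above the minimum at the reactant end of the path. Enthalpy comes next, with a barrier of 26.3 kcal/mol at ωB97M-V/def2-TZVP//B3LYP-D3(BJ)/def2-SVP in the gas phase, in enthalpy, above the minimum at the reactant end of the path. Turning to free energy, the step has a barrier of 26.8 kcal/mol at ωB97M-V/def2-TZVP//B3LYP-D3(BJ)/def2-SVP in the gas phase, in free energy (harmonic, 1 atm), above the minimum at the reactant end of the path. Treating the low modes separately brings a barrier of 26.7 kcal/mol at ωB97M-V/def2-TZVP//B3LYP-D3(BJ)/def2-SVP in the gas phase, in free energy (low modes after Grimme, 1 atm), above the minimum at the reactant end of the path. On switching the standard state, the harmonic treatment has a barrier of 26.8 kcal/mol at ωB97M-V/def2-TZVP//B3LYP-D3(BJ)/def2-SVP in the gas phase, in free energy (harmonic, 1 M), above the minimum at the reactant end of the path, and the low-mode treatment has a barrier of 26.7 kcal/mol at ωB97M-V/def2-TZVP//B3LYP-D3(BJ)/def2-SVP in the gas phase, in free energy (low modes after Grimme, 1 M), above the minimum at the reactant end of the path.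

Next, keep the geometries fixed and change the level of theory. One set of structures, the saddle point and the minima on both sides as optimised at B3LYP-D3(BJ)/def2-SVP, gives a barrier in electronic energy above the minimum at the reactant end of the path in the gas phase of 22.7 kcal/mol at B3LYP-D3(BJ)/def2-SVP, 26.0 kcal/mol at M06-2X/def2-TZVP, 25.7 kcal/mol at PBE0-D3(BJ)/def2-SVP, 24.0 kcal/mol at PBE0-D3(BJ)/def2-TZVP and 27.8 kcal/mol at ωB97M-V/def2-TZVP. Each of the other levels can also be read as a shift. First, going from B3LYP-D3(BJ)/def2-SVP to M06-2X/def2-TZVP//B3LYP-D3(BJ)/def2-SVP, in electronic energy in the gas phase, raises the barrier, counted from the minimum at the reactant end of the path, by 3.3 kcal/mol. In the same way, going from B3LYP-D3(BJ)/def2-SVP to PBE0-D3(BJ)/def2-SVP//B3LYP-D3(BJ)/def2-SVP, in electronic energy in the gas phase, raises the barrier, counted from the minimum at the reactant end of the path, by 3.0 kcal/mol. Finally, going from B3LYP-D3(BJ)/def2-SVP to PBE0-D3(BJ)/def2-TZVP//B3LYP-D3(BJ)/def2-SVP, in electronic energy in the gas phase, raises the barrier, counted from the minimum at the reactant end of the path, by 1.3 kcal/mol.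

The surroundings come last, with three continuum models in turn. To begin, at B3LYP-D3(BJ)/def2-SVP, in electronic energy, the SMD (solvation model based on density) continuum model of acetonitrile in place of the gas phase moves the barrier, counted from the minimum at the reactant end of the path, by 0.9 kcal/mol: the two values count as about the same. Next, at B3LYP-D3(BJ)/def2-SVP, in electronic energy, a conductor-like polarizable continuum model of toluene in place of the gas phase moves the barrier, counted from the minimum at the reactant end of the path, by 0.6 kcal/mol: the two values count as about the same. Then, at B3LYP-D3(BJ)/def2-SVP, in electronic energy, the SMD (solvation model based on density) continuum model of toluene in place of the gas phase moves the barrier, counted from the minimum at the reactant end of the path, by 0.5 kcal/mol: the two values count as about the same.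

Now to where the step leads, the vinylketene `C/C(=C\C=C=O)c1cccnc1`. The step shows a -7.8 kcal/mol reaction energy at B3LYP-D3(BJ)/def2-SVP in the gas phase, in electronic energy, between the minima at the two ends of the path. It also shows a -3.6 kcal/mol reaction energy at ωB97M-V/def2-TZVP//B3LYP-D3(BJ)/def2-SVP in the gas phase, in electronic energy, between the minima at the two ends of the path.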